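An acetyl group that walks: that was what the forecaster pictured on seeing the two structures. I follow its line before I look at any number.

I start with what is drawn. The reactant is `[H]/N=[C:7](\C[CH:2]=[C:1](C)C)[C:4](C)=O`. C7 is the imine carbon. It carries the acetyl carbon C4 and a methylene group that leads on to C2. C2 is doubly bonded to C1, and C1 bears two methyl groups. The product is `[H]/N=[C:7]1\C[CH:2]1[C:1](C)(C)[C:4](C)=O`. There C7, the methylene carbon and C2 make a ring of three atoms. C4-C7 breaks. C7-C2 forms. C4-C1 forms. C1-C2 drops to a single bond.

Now the forecast. The forecaster reasoned that an acyl shift of this kind should be costly under heat alone. It thought the forward direction would be unfavourable as well, since a small ring is made, a quaternary centre is built at C1 and the conjugation of the imine with the carbonyl group is given up. The forecaster assumed that the imine nitrogen and the carbonyl oxygen would lend some support to the partial bonds around C7 and C4, so that the barrier should stay short of extreme. From the unfavourable energy balance the forecaster concluded that the saddle point would come late and would look like the product. It expected the small ring to be almost closed there. It expected C4 to have travelled a good part of the way to C1 by then. For C4-C1 the forecaster guessed a greater distance than for C7-C2, because C4 would have to span the fragment and would meet the two methyl groups on C1.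

That is the forecast. I move on to the optimised saddle point, where the reacting atoms form a ring of four atoms, and I take the two new bonds one by one. For the acetyl carbon and its new partner the geometry has a C4-C1 distance of 1.79 Å at the transition state. The forecast of 2.15 Å for C4-C1 was 0.36 Å too long. Next I check the bond that closes the ring, and the structure shows a C7-C2 distance of 1.87 Å. On this distance, the forecast of 2.05 Å for C7-C2 was 0.18 Å too long. The guess that C4-C1 would be longer than C7-C2 does not hold: it is the shorter of the two. The old bond of the acetyl group comes with a C4-C7 distance of 1.95 Å.

How far along is all this? A convention is needed here: the bond orders are of Wiberg's kind, in the IAO basis and the charges are IAO charges, at B3LYP-D3(BJ)/def2-SVP. In that measure, on average the three forming and breaking bonds stand at 50% of their change in bond order at the transition state. As to the place of the saddle point, the blind forecast that the transition state would be late does not hold: the saddle point is central.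

What remains is the height. For the energies, the level is ωB97M-V/def2-TZVP//B3LYP-D3(BJ)/def2-SVP in the gas phase and the energies are given in electronic energy, unless something else is named; a barrier is counted from the minimum at the reactant end of the path. The calculation finds a barrier of 89.8 kcal/mol in electronic energy above the minimum at the reactant end of the path at ωB97M-V/def2-TZVP//B3LYP-D3(BJ)/def2-SVP in the gas phase. The blind forecast of 44.0 kcal/mol for the barrier in electronic energy above the minimum at the reactant end of the path at ωB97M-V/def2-TZVP//B3LYP-D3(BJ)/def2-SVP in the gas phase was 45.8 kcal/mol too low.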